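The forecaster thought of a ring on seeing the structures. I follow that thought and set down what is drawn. The reactant is `[H]/N=C(\N)CC(=C)C`. With labels it reads `[H]/N=[C:7](\[NH2:4])[CH2:6][C:3](C)=[CH2:1]`. N4 carries H4. N4 is bonded to C7. C7 is bonded to the methylene carbon C6. C6 is bonded to C3, and C3 bears a methyl group and the double bond to the methylene end C1. I count the reacting atoms: N4, C7, C6, C3, C1, H4. Six atoms, so the ring has six members.

Now the bonds. C1-H4 forms. H4-N4 breaks. C6-C7 breaks. Two fragments leave: `C=C(C)C` and `N=C=N`. I commit to that much and move on.

Next, the forecaster's reasoning toward a barrier. The forecaster reasoned that a carbon-carbon single bond would have to be given up. It reasoned that the new double bonds would repay this only in part. The forecaster judged that the cumulated nitrogen fragment would be high in energy, so the step should be endothermic. The forecaster held that the nitrogen should be a fair source of the hydrogen, and that the terminal alkene carbon should be a reasonable place to receive it. To the forecaster there would be no charge and no strongly polarising group to help. It expected a demanding climb and committed to a value for it.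

Then the look of the saddle point. The forecaster reasoned that an endothermic step should have a transition state like its products. It expected the bond between C6 and C7 to be stretched beyond a normal single bond. It expected the hydrogen to stand roughly midway, and guessed that it would be somewhat closer to C1 than to N4. The forecaster concluded that the transition state would be late.

Now the calculation. I start with geometry. At the start the calculation gives an H4-N4 distance of 1.01 Å at the reactant end of the path and a C6-C7 distance of 1.52 Å. At the saddle point it gives 1.20 Å for C1-H4 and 1.63 Å for H4-N4 and 1.89 Å for C6-C7 at the transition state. The stationary point has a single imaginary frequency of 709i cm-1. I ask which stretch carries that mode. In the calculation, H4-N4 makes up 62% of the stretching of the three forming and breaking bonds in the imaginary mode. As for the course of the path, the path has a single stage.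

How far has each bond changed? One convention comes in here: the charges are IAO charges and the bond orders are of Wiberg's kind, in the IAO basis, at B3LYP-D3(BJ)/def2-SVP. The calculation then gives a C1-H4 bond order of 0.66 at the transition state, an H4-N4 bond order of 0.23 and a C6-C7 bond order of 0.52. In terms of progress, H4-N4 has made 75% of its change in bond order, and C6-C7 has made 46% of its change in bond order. For the hydrogen's new bond, C1-H4 has made 69% of its change in bond order. Over the set, on average the three forming and breaking bonds stand at 63% of their change in bond order. The calculation also gives a synchronicity of 0.86 at the transition state.

A look at the hydrogen itself. The calculation puts 0.26 e on H4 at the reactant end of the path and 0.21 e on H4 at the transition state. On the receiving carbon it puts -0.32 e on C1 at the reactant end of the path and -0.42 e on C1 at the transition state.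

Now I need energies. A word on convention: what follows is electronic energy at ωB97M-V/def2-TZVP on geometries from B3LYP-D3(BJ)/def2-SVP in the gas phase wherever nothing else is named, with each barrier counted from the minimum at the reactant end of the path. The calculation gives a barrier of 61.7 kcal/mol in electronic energy above the minimum at the reactant end of the path at ωB97M-V/def2-TZVP//B3LYP-D3(BJ)/def2-SVP in the gas phase. For the whole step it gives a reaction energy of 17.8 kcal/mol in electronic energy between the minima at the two ends of the path at ωB97M-V/def2-TZVP//B3LYP-D3(BJ)/def2-SVP in the gas phase.

I go through the guesses one by one. On the position of the saddle point: the blind forecast that the transition state would be late holds: the saddle point is late. On the bond from nitrogen to hydrogen: the blind forecast of 1.35 Å for H4-N4 at the transition state came out 0.28 Å too short. On the carbon-carbon bond: the forecast of 2.15 Å for C6-C7 came out 0.26 Å too long. On the height of the climb: the blind forecast of 43.0 kcal/mol for the barrier in electronic energy above the minimum at the reactant end of the path at ωB97M-V/def2-TZVP//B3LYP-D3(BJ)/def2-SVP in the gas phase came out 18.7 kcal/mol too low.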